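`N#C[C:8]#[N+:6][O-:9].O=S(=O)(c1ccc(Cl)cc1)[C:5]#[N:7]`

Student: What happens to the atoms when these two molecules meet, and how high is the climb?

Tutor: Start with the ring in which the bonds change: five atoms, running C8, N6, O9, C5, N7 and back to C8. Here is the reaction as drawn: `N#C[C:8]#[N+:6][O-:9].O=S(=O)(c1ccc(Cl)cc1)[C:5]#[N:7]>>N#C[c:8]1[n:6][o:9][c:5](S(=O)(=O)c2ccc(Cl)cc2)[n:7]1`. As drawn, from left to right, this step is a 1,3-dipolar cycloaddition of a nitrile oxide to a cyano group. Partner A is `N#C[C:8]#[N+:6][O-:9]`, which bears N6, C8 and O9, and partner B is `[N:7]#[C:5]S(=O)(=O)c1ccc(Cl)cc1`, which bears C5 and N7.

Read the drawing atom by atom. In partner A, C8 is triply bonded to N6, N6 bears O9, and C8 also carries a cyano group. In partner B, C5 is triply bonded to N7 and carries a sulfonyl group with a chlorophenyl ring. Two bonds form, C8-N7 and O9-C5, and these close the ring. Two questions open up at once. With a different group on each reacting carbon, which new bond moves first? And how far has each one come at the top of the path?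

The saddle point has 2.03 Å for C8-N7 and 2.22 Å for O9-C5 at the transition state. The finished ring has C8-N7 measuring 1.38 Å at the product end of the path and O9-C5 measuring 1.34 Å. To turn distances into progress, a definition helps: by bond order is meant the Wiberg bond order in the IAO basis, by charge the IAO charge, at B3LYP-D3(BJ)/def2-SVP. The new bonds then stand at C8-N7 with a bond order of 0.32 at the transition state and O9-C5 with a bond order of 0.22. Beside them stand C8-N6 with a bond order of 2.00 and N7-C5 with a bond order of 2.61.

How far along is that? C8-N7 has covered 26% of the way to its product bond order, and O9-C5 has covered 18% of the way to its product bond order. The two forming bonds have made 22% of their change in bond order on average, and this is an early transition state. As for the sequence, along the path C8-N7 changes before O9-C5. Is there a stop on the way between the two ends? The path has a single stage.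

Which partner gives electrons to the other? For the frontier orbitals, the gap from the HOMO of partner A to the LUMO of partner B at B3LYP-D3(BJ)/def2-SVP, 6.0 eV, is larger than the gap from the HOMO of partner B to the LUMO of partner A at B3LYP-D3(BJ)/def2-SVP, 5.6 eV. The saddle point itself carries a net charge of -0.02 e on partner A at the transition state and a net charge of 0.02 e on partner B at the transition state.

Now your question on height. Unless something else is named, barriers are counted from the separated molecules and given in electronic energy, in the gas phase, at B3LYP-D3(BJ)/def2-TZVP//B3LYP-D3(BJ)/def2-SVP. The calculation gives a barrier of 13.6 kcal/mol above the separated molecules, in electronic energy at B3LYP-D3(BJ)/def2-TZVP//B3LYP-D3(BJ)/def2-SVP in the gas phase. And where does the step end? Closing the ring comes with a -46.7 kcal/mol reaction energy between the separate, relaxed molecules of the two sides, in electronic energy at B3LYP-D3(BJ)/def2-TZVP//B3LYP-D3(BJ)/def2-SVP in the gas phase. With the geometries unchanged, a better level, ωB97M-V/def2-TZVP, gives this step a reaction energy of -59.2 kcal/mol.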